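Let me read the drawing. The nitrone is `C=C/[CH:2]=[N+:5](/C)[O-:6]`. C2 carries a vinyl group and one hydrogen, and it is double-bonded to N5. N5 carries a formal positive charge, a methyl group and O6. O6 carries a formal negative charge and nothing else. So the reacting ends of this molecule are C2 and O6, with N5 between them. The alkene is `C[C:3](C)=[CH2:8]`. C3 carries two methyl groups. C8 is a bare methylene end. The two ends of that double bond are plainly different, so the alkene can meet the nitrone in two ways.

I write out the first way: `C=C/[CH:2]=[N+:5](/C)[O-:6].C[C:3](C)=[CH2:8]>>C=C[C@H:2]1[N:5](C)[O:6][CH2:8][C:3]1(C)C`. Here C2-C3 forms and O6-C8 forms. I call this the substituted carbon at carbon path. Now the second way: `C=C/[CH:2]=[N+:5](/C)[O-:6].C[C:3](C)=[CH2:8]>>C=C[C@@H:2]1[N:5](C)[O:6][C:3](C)(C)[CH2:8]1`. Here C2-C8 forms and O6-C3 forms. I call this the substituted carbon at oxygen path. Each product holds a five-membered ring of C2, N5, O6 and the two alkene carbons. On each path C2-N5 drops to a single bond and C3-C8 drops to a single bond.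

Now the blind forecast, made from the structures alone. The forecaster reasoned that the filled orbital of the alkene would meet the empty orbital of the nitrone. The forecaster thought that the filled orbital would be polarized toward C8, and that the empty orbital would sit mostly on C2. The forecaster argued that matching the large coefficients would pair C2 with C8. The forecaster argued that C2 and C3 would be two hindered centres, and that O6 would tolerate the two methyl groups easily. The forecaster expected that the substituted carbon at oxygen path would have the lower barrier. The forecaster guessed a figure for the gap between the two barriers as well.

The setting, unless another is named: electronic energy, ωB97M-V/def2-TZVP//B3LYP-D3(BJ)/def2-SVP, the gas phase, with a barrier measured from the separated molecules. The blind forecast that the substituted carbon at oxygen path would have the lower barrier holds: the barrier in electronic energy above the separated molecules at ωB97M-V/def2-TZVP//B3LYP-D3(BJ)/def2-SVP in the gas phase on the substituted carbon at oxygen path, 15.8 kcal/mol, is lower than that on the substituted carbon at carbon path, 21.6 kcal/mol. Concerning the size of the gap, the blind forecast of 4.0 kcal/mol for the gap by which the substituted carbon at oxygen path would lie below the other, both barriers taken in electronic energy above the separated molecules at ωB97M-V/def2-TZVP//B3LYP-D3(BJ)/def2-SVP in the gas phase, came out 1.8 kcal/mol too small, which counts as a hit.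

I commit to the verdict now. The substituted carbon at oxygen path is favoured over the substituted carbon at carbon path, of the paths computed, and the barrier in electronic energy above the separated molecules at ωB97M-V/def2-TZVP//B3LYP-D3(BJ)/def2-SVP in the gas phase of the substituted carbon at oxygen path lies 5.8 kcal/mol below that of the substituted carbon at carbon path. One more pair of barriers belongs beside these two. The barrier in electronic energy above the separated molecules at B3LYP-D3(BJ)/def2-SVP in the gas phase on the substituted carbon at oxygen path, 11.7 kcal/mol, is lower than that on the substituted carbon at carbon path, 16.9 kcal/mol.

Next come the products. The first path ends at `C=C[C@H]1N(C)OCC1(C)C` and the second at `C=C[C@H]1CC(C)(C)ON1C`. The reaction energy in electronic energy between the separate, relaxed molecules of the two sides at ωB97M-V/def2-TZVP//B3LYP-D3(BJ)/def2-SVP in the gas phase on the substituted carbon at oxygen path, -33.0 kcal/mol, is lower than that on the substituted carbon at carbon path, -27.0 kcal/mol.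

Now I walk each path up to its transition state. On each path the reacting atoms form a ring of five atoms there. Bond orders are Wiberg bond orders in the IAO basis and charges are IAO charges, at B3LYP-D3(BJ)/def2-SVP. I place the saddle points along their paths. The transition state is central in both paths. What about the two forming bonds and C2? The two paths are about the same in the mean share of their change in bond order that the two forming bonds have made, the charge on C2 and the synchronicity, all at the transition state. I take one path by itself. C2-C8 and O6-C3 are about equally far along at the transition state of the substituted carbon at oxygen path.

I turn to what differs, the charges on the alkene carbons. At C3 and C8 I find a charge of -0.02 e on C3 at the transition state of the substituted carbon at carbon path beside a charge of -0.20 e on C8. On the other path I have a charge of 0.11 e on C3 at the transition state of the substituted carbon at oxygen path beside a charge of -0.33 e on C8.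

Now O6, the oxygen end of the nitrone. The charge on O6 at the transition state of the substituted carbon at oxygen path, -0.45 e, is more negative than that at the transition state of the substituted carbon at carbon path, -0.40 e. Does the charge on O6 at the transition state go along with the barrier here?

In this pair the lower barrier in electronic energy above the separated molecules at ωB97M-V/def2-TZVP//B3LYP-D3(BJ)/def2-SVP in the gas phase goes with the more negative charge on O6 at the transition state.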